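How far does the barrier of this step differ from one level of theory to another?

Let us start with the ring in which the bonds change, and with the reaction that holds it, `Br[C:4]#[N+:6][O-:8].C/[N:9]=[CH:1]/CC(F)F>>C[N:9]1[C:4](Br)=[N:6][O:8][C@H:1]1CC(F)F`: at the saddle point the reacting atoms C4, N6, O8, C1 and N9 form a ring of five atoms. Now walk around those atoms in the drawing. On the left, C4 carries the bromine and is drawn triply bonded to N6, which carries O8. In the other molecule, N9 carries a methyl group and is drawn doubly bonded to C1. C1 in turn carries a methylene group joined to a carbon with two fluorines. Two bonds form, C4-N9 and O8-C1. N9-C1 drops to a single bond, and C4-N6 is drawn double on the right. The product, `C[N:9]1[C:4](Br)=[N:6][O:8][C@H:1]1CC(F)F`, keeps the bromine on C4 and the methyl group on N9, inside a five-membered ring.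

The step drawn here, read from left to right, is a 1,3-dipolar cycloaddition of a nitrile oxide to an imine.

The saddle point and the minima on both sides were optimised at B3LYP-D3(BJ)/def2-SVP, and every other level is a single point on those geometries. That leaves three questions. What does each change of level do to the barrier of this one saddle point? How high is that barrier at each level? And what becomes of the reaction energy?

One convention comes before any number: unless something else is named, an energy here is an electronic energy at B3LYP-D3(BJ)/def2-SVP in the gas phase and a barrier is counted from the separated molecules.

Begin with the level that differs from the geometry's own in its basis set alone. Going from B3LYP-D3(BJ)/def2-SVP to B3LYP-D3(BJ)/6-31G(d)//B3LYP-D3(BJ)/def2-SVP, in electronic energy in the gas phase, lowers the barrier, counted from the separated molecules, by 1.6 kcal/mol. The remaining level carries a different functional and a different basis set. Going from B3LYP-D3(BJ)/def2-SVP to ωB97X-D/def2-TZVP//B3LYP-D3(BJ)/def2-SVP, in electronic energy in the gas phase, raises the barrier, counted from the separated molecules, by 7.6 kcal/mol.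

Now for the barriers themselves, in the same order. The step starts with a barrier that comes to 2.6 kcal/mol in electronic energy above the separated molecules at B3LYP-D3(BJ)/def2-SVP in the gas phase. Next comes a barrier that comes to 1.0 kcal/mol in electronic energy above the separated molecules at B3LYP-D3(BJ)/6-31G(d)//B3LYP-D3(BJ)/def2-SVP in the gas phase. The two partners also form a complex, and from it the saddle point has a barrier that comes to 8.3 kcal/mol in electronic energy above the complex of the two partners at B3LYP-D3(BJ)/6-31G(d)//B3LYP-D3(BJ)/def2-SVP in the gas phase. Keep basis-set superposition in mind: with a double-zeta basis, partners that sit close use each other's basis functions, so the complex and the saddle point both come out a few kcal/mol too low relative to the separated molecules. Last comes a barrier that comes to 10.2 kcal/mol in electronic energy above the separated molecules at ωB97X-D/def2-TZVP//B3LYP-D3(BJ)/def2-SVP in the gas phase.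

Now the other end of the path, with the levels in the same order again. The step has a reaction energy that comes to -48.3 kcal/mol in electronic energy between the separate, relaxed molecules of the two sides at B3LYP-D3(BJ)/def2-SVP in the gas phase. Next stands a reaction energy that comes to -51.4 kcal/mol in electronic energy between the separate, relaxed molecules of the two sides at B3LYP-D3(BJ)/6-31G(d)//B3LYP-D3(BJ)/def2-SVP in the gas phase. Last comes a reaction energy that comes to -47.7 kcal/mol in electronic energy between the separate, relaxed molecules of the two sides at ωB97X-D/def2-TZVP//B3LYP-D3(BJ)/def2-SVP in the gas phase.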